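`C/[C:7](=[CH:3]/[CH:6]=[N:5]/C(F)F)[O:8][SiH:9](C)C`

What has to be made and what has to be broken? N5-Si9 has to be made and O8-Si9 has to be broken in this reaction: `C/[C:7](=[CH:3]/[CH:6]=[N:5]/C(F)F)[O:8][SiH:9](C)C>>C[C:7](/[CH:3]=[CH:6]\[N:5](C(F)F)[SiH:9](C)C)=[O:8]`. As drawn, from left to right, this step is a 1,5-shift of a silyl group from oxygen to nitrogen.

Now read the reactant with me, and start at the silicon. Si9 carries one hydrogen and two methyl groups beside its bond to O8. O8 is bonded to C7, and C7 also bears a methyl group. A double bond joins C7 to C3, and C3 bears one hydrogen. A single bond joins C3 to C6, which bears one hydrogen as well, and a double bond joins C6 to N5. What sits on N5 beyond C6? You find a difluoromethyl group there and no further substituent. Five atoms therefore make up the open chain between the two ends of the shift: O8, C7, C3, C6 and N5.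

What happens along that chain? One bond forms and one breaks at the two ends: N5-Si9 forms and O8-Si9 breaks. The four bonds in between change as drawn. C7-O8 rises to a double bond. C3-C7 drops to a single bond. C6-C3 rises to a double bond. N5-C6 drops to a single bond.

Which groups stay where they are? Si9 keeps its hydrogen and its two methyl groups, so count its neighbours and you get four on both sides of the arrow. C7 keeps its methyl group, C3 and C6 keep their hydrogens, and the difluoromethyl group stays on N5. Neither side carries a formal charge.

New in the product, `C[C:7](=[O:8])/[CH:3]=[CH:6]\[N:5](C(F)F)[SiH:9](C)C`, are the ketone at C7 and a nitrogen, N5, with three substituents: C6, the difluoromethyl group and Si9.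

Both barriers count from the reactant at its lowest located minimum, at B3LYP-D3(BJ)/def2-SVP, with geometries and harmonic frequencies of that level, as an ideal gas at 298.15 K and 1 atm; in this class one molecule passes through the saddle point. From electronic to Gibbs free energy a barrier adds three changes: zero-point energy, thermal enthalpy, and entropy times minus the temperature. A correction of +1.9 kcal/mol leads from 4.4 kcal/mol in electronic energy to 6.3 kcal/mol in free energy. The entropy term alone comes to +2.3 kcal/mol: a single molecule keeps its translation and nearly all its rotation on the way to the saddle point. Four in five of 46 counted reactions of the class show a correction from +1.7 kcal/mol to +3.6 kcal/mol, median +2.3 kcal/mol; here it lies inside that range. A margin of 1.3 kcal/mol around the electronic barrier plus 2.3 kcal/mol took in at least four in five of these reactions: keep it for a further reaction. 4.4 kcal/mol plus 2.3 kcal/mol makes 6.7 kcal/mol; computed: 6.3 kcal/mol; the gap, 0.4 kcal/mol, lies inside the margin.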